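What could the forecaster see, and what could it not? It had the structures, the bonds that change, the level, the medium and the question, and it had not one number of the calculation. The reaction as drawn is `c1c(C(F)(F)F)ccc(c1)-n1cc(cc1)CN1CCC(CC1)NC(=O)NC[C@@H:5]1CCCC[C@H:9]1[O:3][C:1](=[O:2])C>>[OH:2][C:1](=[O:3])C.FC(F)(F)c1ccc(cc1)-n1ccc(c1)CN1CCC(NC(NC[C:5]2CCCC[CH:9]=2)=O)CC1`. In kind, the step is a loss of acetic acid from an acetate. In the reactant, O3 of the acetate is bonded to the ring carbon C9. The neighbouring ring carbon C5 bears H5 and the methylene group that links the ring to the urea nitrogen. Between the two sides O2-H5 forms, while O3-C9 and C5-H5 break. C1-O2 drops to a single bond, C1-O3 rises to a double bond, and C9-C5 rises to a double bond in the product.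

What can be reasoned from that much? The forecaster pictured one cyclic step, with O2 reaching across to take H5 from C5. It expected O3-C9 to stretch well ahead of the proton transfer, so that C9 would carry carbocation character and the departing acetate negative charge. The forecaster judged that a secondary C9 would stabilise this polar character. It assumed that the remote piperidine, pyrrole and trifluoromethyl-aryl groups would act as spectators. The forecaster reasoned that nothing in the gas phase would stabilise the charge separation, and it thought simple secondary acetates the right guide to the barrier. At the transition state the forecaster pictured O3-C9 strongly elongated. It expected C5-H5 to be stretched as well, with the proton somewhere between C5 and O2, and it reasoned that the proton transfer would be somewhat late relative to the carbon-oxygen cleavage.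

Each of these claims needs a number, so what stands behind the numbers? Both geometries and energies were taken from OrbMol v2, a neural network potential. The potential was trained to match ωB97M-V/def2-TZVPD. Each electronic energy carries a correction from a small network taught on related steps at the potential's target DFT level. Barriers count from the minimum on the reactant side, as gas-phase electronic energy. How high is the step? The computation finds a barrier that comes to 44.2 kcal/mol. The blind forecast of 44.0 kcal/mol for the barrier proved 0.2 kcal/mol too low. And what separates the two sides? The step comes with a reaction energy of 5.9 kcal/mol between the two end minima, the products staying together as one complex. The barrier is that of a single starting conformer.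

A barrier alone says nothing about the structure at the transition state, and for that two measures are needed, lengths and bonding. The bond orders are Wiberg's, taken from GFN2-xTB. How far does the carbon-oxygen bond stretch? The optimised structures have O3-C9 measuring 1.45 Å at the path's reactant end and O3-C9 measuring 2.15 Å in the transition structure. The forecast of 2.10 Å for O3-C9 came out 0.05 Å too short. What of the bond that forms to the hydrogen? The geometries show O2-H5 measuring 1.43 Å at the saddle point and O2-H5 measuring 0.98 Å in the path's last minimum.

Do the bond orders tell the same about these two bonds? The saddle point has O3-C9 with a bond order of 0.22 at the saddle and O2-H5 with a bond order of 0.27. Around the acetate carbon it has C1-O2 with a bond order of 1.44 and C1-O3 with a bond order of 1.48. In the ring, the computed structure has C9-C5 with a bond order of 1.36.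

One bond remains to be examined, the carbon-hydrogen bond that breaks. What bonding is left in it at the saddle point? The calculation assigns C5-H5 with a bond order of 0.51. And how long is it? The geometries give C5-H5 of length 1.09 Å at the reactant end and C5-H5 measuring 1.24 Å at the transition state. The guess of 1.30 Å for C5-H5 was 0.06 Å too long. Electronic energies contain no zero-point energy, and a hydrogen moves in this step.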